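Next to the reacting atoms, the drawn structures carry a chlorine on one partner and two methyl groups on the other: `ClC=[C:9]=[O:2].C[C:7](C)=[C:3]=O>>C[C:7]1(C)/[C:9](=C/Cl)[O:2][C:3]1=O`. As drawn, from left to right, this step is a [2+2] cycloaddition of two ketenes to a 4-alkylidene beta-lactone (the diketene type).

In the chlorine-bearing ketene `ClC=[C:9]=[O:2]`, C9 is the central ketene carbon. It holds double bonds to O2 and to a carbon that carries one hydrogen and the chlorine, which places the chlorine one atom away from C9 and on no reacting atom. In the other ketene `C[C:7](C)=[C:3]=O`, C3 is the central carbon, with double bonds to C7 and to an oxygen that has no label. The two methyl groups stand directly on C7, which carries no hydrogen.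

Two bonds form. C7-C9 joins the methyl-bearing carbon of one ketene to the central carbon of the other, and C3-O2 joins the central carbon of that same dimethyl ketene to the oxygen of the chlorine-bearing one. C7-C3 drops to a single bond, and C9-O2 drops to a single bond. The unlabelled oxygen on C3 and the double bond from C9 to the chlorine-bearing carbon stand on both sides of the arrow.

The product `C[C:7]1(C)/[C:9](=C/Cl)[O:2][C:3]1=O` holds a new four-membered ring of C7, C9, O2 and C3. In it C7 bears its two methyl groups, C3 its carbonyl oxygen, and C9 a double bond outside the ring, with the chlorine drawn cis to O2 across that double bond.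

Geometries from B3LYP-D3(BJ)/def2-SVP; on them electronic energies in the gas phase, barriers from the separated molecules. From B3LYP-D3(BJ)/def2-SVP to ωB97M-V/def2-TZVP this step's barrier goes from 8.8 kcal/mol to 9.2 kcal/mol: by +0.4 kcal/mol. For that change the class's median is +2.4 kcal/mol over 266 steps computed alike; eight of ten lie between +0.7 kcal/mol and +3.4 kcal/mol; this step lies under the lower end of that span. For a next step of this class computed alike: add the class's median to the barrier at B3LYP-D3(BJ)/def2-SVP and allow for 1.7 kcal/mol: so near the sum came to the barrier at ωB97M-V/def2-TZVP in eight of ten or more of these steps. Held against this step: the sum, 11.2 kcal/mol, lies 2.0 kcal/mol from the barrier at ωB97M-V/def2-TZVP, 9.2 kcal/mol: outside the allowance.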